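Student: Which bonds have to be made and broken in `C/[N:6]=[N+:4](\C)[N-:9]C.C[Se][CH:8]=[CH2:7]>>C[Se][C@H:8]1[N:9](C)[N:4](C)[N:6](C)[CH2:7]1`?

Tutor: Two new bonds have to be made, N6-C7 and N9-C8. As drawn, from left to right, this step is a 1,3-dipolar cycloaddition of an azimine to an alkene.

Take the azimine `C/[N:6]=[N+:4](\C)[N-:9]C`. It is a chain of three nitrogens, N6, N4 and N9, and each of them bears one methyl group. N6 is joined to N4 by a double bond, N4 carries the formal positive charge, and N9 carries the formal negative charge. The alkene `[CH2:7]=[CH:8][Se]C` has two carbons joined by a double bond: C7 is the methylene end, and C8 bears one hydrogen and the methylseleno group. N6-C7 links the doubly bonded end of the chain to the methylene end of the alkene, and N9-C8 links the negatively charged end of the chain to the carbon that bears selenium. In the same step N6-N4 drops to a single bond, and C7-C8 drops to a single bond. The product `C[Se][C@@H:8]1[CH2:7][N:6](C)[N:4](C)[N:9]1C` has a new ring of five atoms. Its three nitrogens carry no formal charge, C7 is now a ring methylene, and C8 is a ring carbon with the methylseleno group and one hydrogen.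

Both barriers count from the separated molecules, at B3LYP-D3(BJ)/def2-SVP in the gas phase, with geometries and harmonic frequencies of that level; in this class two molecules meet at the saddle point. Vibrations keep half a quantum each even at absolute zero: the zero-point energy; its change on the way to the saddle point goes into the barrier. For this step the calculation gives 13.1 kcal/mol in electronic energy and 14.5 kcal/mol with zero-point energy: its correction is +1.4 kcal/mol. 198 steps of the class are counted: their median correction is +1.6 kcal/mol, and four of five run from +1.2 kcal/mol to +2.0 kcal/mol; this step's correction lies inside that range. On a further step of the class add 1.6 kcal/mol to the electronic barrier and keep a margin of 0.4 kcal/mol: that held in at least four of five counted steps. Checked on this step itself: 14.7 kcal/mol from the rule, 14.5 kcal/mol from the calculation, a distance of 0.2 kcal/mol, inside the margin.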